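The bonds of this step change in a ring of six reacting atoms at the saddle point of the reaction `C[C:6](C)=[NH:1].C=C[CH:5]([CH:7]=O)[NH2:9]>>[H]/[N:9]=[CH:5]/C=C.C[C:6](C)([NH2:1])[CH:7]=O`. What changes in this step is this: a carbon-carbon bond forms, a hydrogen-nitrogen bond forms, a carbon-carbon bond breaks, a hydrogen-nitrogen bond breaks, a carbon-nitrogen single bond becomes a double bond and a carbon-nitrogen double bond becomes a single bond; the class of this step holds steps that start from two molecules, taken from a public data set and computed anew, that share one pattern of such changes with it. Membership goes by the changing bonds and by which of them share an atom, not by what else the molecules bear; the largest member has 10 non-hydrogen atoms.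

One reactant, `C[C:6](C)=[NH:1]`, is the imine of acetone. Its carbon C6 carries two methyl groups and a double bond to N1, and N1 carries a single hydrogen. The other reactant, `C=C[CH:5]([NH2:9])[CH:7]=O`, is an amino aldehyde with a vinyl group. Its carbon C5 carries one hydrogen, the vinyl group, the amino nitrogen N9 and the formyl carbon C7. The amino nitrogen N9 carries two hydrogens, one of which is H9. The formyl carbon C7 carries the aldehyde oxygen and one hydrogen. No atom in either reactant bears a formal charge.

Two bonds break and two form. C7-C5 breaks and C6-C7 forms, which transfers the formyl group from C5 to C6. H9-N9 breaks and N1-H9 forms, which transfers H9 from the amino nitrogen of one molecule to the imine nitrogen of the other. C5-N9 rises to a double bond, and C6-N1 drops to a single bond. The new imine, `[H]/[N:9]=[CH:5]/C=C`, has C5 bearing one hydrogen, the vinyl group and the double bond to N9, which keeps one hydrogen. The new amino aldehyde, `C[C:6](C)([NH2:1])[CH:7]=O`, has C6 bearing two methyl groups, the formyl carbon C7 and the amino nitrogen N1, which now carries two hydrogens.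

One level throughout, B3LYP-D3(BJ)/def2-SVP, geometries and harmonic frequencies included; 298.15 K, ideal gases at 1 atm each; in this class two molecules meet at the saddle point; each barrier is taken from the separated molecules. The Gibbs free energy of activation is the electronic barrier plus the changes in zero-point energy and thermal enthalpy, plus the entropy term, which is minus the temperature times the change in entropy. For this step the calculation gives 45.9 kcal/mol in electronic energy and 57.4 kcal/mol in free energy: its correction is +11.5 kcal/mol. Taken alone the entropy term amounts to +13.6 kcal/mol; joining two freely moving molecules into one unit at the saddle point trades translation and rotation for vibration. +10.5 kcal/mol is the median correction over 91 of the class's steps, and +8.4 kcal/mol to +11.7 kcal/mol holds four in five of them; the step told here lies inside that range. The rule to carry over: electronic barrier plus 10.5 kcal/mol gives the barrier in free energy, within 2.1 kcal/mol for at least four in five counted steps. This step's own sum, 56.4 kcal/mol, misses the computed 57.4 kcal/mol by 1.0 kcal/mol: inside the margin. On the same geometries the more reliable ωB97M-V/def2-TZVP gives this step an electronic barrier of 60.4 kcal/mol.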